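`O=C1CC[N+:8](=[CH2:1])[N-:9]1.COC[CH:2]=[CH2:7]>>COC[C@@H:2]1[N:9]2C(=O)CC[N:8]2[CH2:1][CH2:7]1`

`O=C1CC[N+:8](=[CH2:1])[N-:9]1.C[CH:2]=[CH2:7]>>C[C@@H:2]1[N:9]2C(=O)CC[N:8]2[CH2:1][CH2:7]1`

The two reactions drawn here belong to one class: read from left to right, each is a 1,3-dipolar cycloaddition of an azomethine imine to an alkene.

The methoxymethyl member and the methyl member start from the same azomethine imine, and the reacting part of the alkene is the same in both. That azomethine imine is a five-membered ring holding a carbonyl group, two ring methylene carbons and the adjacent nitrogens N8 and N9. N9 carries a formal negative charge and sits next to the carbonyl carbon. N8 carries a formal positive charge and has a double bond out of the ring to the methylene carbon C1. The alkene has C2 double-bonded to a terminal methylene carbon, C7. In both reactions two bonds form: C1-C7 and N9-C2. C1-N8 drops to a single bond, and C7-C2 drops to a single bond. Nothing leaves: every atom of both partners ends up in the product. The one change is the group on C2: methoxymethyl in the methoxymethyl member, methyl in the methyl member. It stands directly on an alkene carbon that gains a bond, the new one to N9. Each product has two fused five-membered rings sharing both nitrogens: the old ring, with its carbonyl intact, and a new ring of N8, C1, C7, C2 and N9. The formal charges are gone, and C2 is a stereocentre bearing the group.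

A gap is called only where it is larger than 1.0 kcal/mol; the kind of energy and the medium stay the same throughout: electronic energy, in the gas phase; the zero of both barriers is the separated molecules; both levels use one set of geometries, optimised at B3LYP-D3(BJ)/def2-SVP. For the methoxymethyl member the barrier at M06-2X/def2-TZVP is 5.1 kcal/mol, for the methyl member it is 10.7 kcal/mol; the methoxymethyl member's is the lower by 5.6 kcal/mol. The methoxymethyl member's barrier stands at 4.7 kcal/mol and the methyl member's at 10.1 kcal/mol at ωB97M-V/def2-TZVP: the methoxymethyl member has the lower barrier, by 5.4 kcal/mol. Going from M06-2X/def2-TZVP to ωB97M-V/def2-TZVP, the barrier of the methoxymethyl member moves by -0.4 kcal/mol, that of the methyl member by -0.6 kcal/mol; with its sign, as the methyl member's barrier less the methoxymethyl member's, the gap reads +5.6 kcal/mol and then +5.4 kcal/mol: a move of 0.2 kcal/mol. With 242 pairs of 267 reactions of this class counted, by size, the median move is 0.7 kcal/mol for a barrier and 0.2 kcal/mol for a gap, and eight gaps of ten move by 0.4 kcal/mol or less; 189 of the pairs have a gap that is called at M06-2X/def2-TZVP: at ωB97M-V/def2-TZVP the order is kept in 182 of these, turned round in none and too close to call in 7; this pair is among those counted. With a further pair of the class in view, take the gap at M06-2X/def2-TZVP as the estimate of the gap at ωB97M-V/def2-TZVP, usually to within 0.4 kcal/mol; the barriers themselves move at least twice as far: 0.7 kcal/mol in the median against 0.2 kcal/mol; these numbers leave aside how near either level comes to the truth. The gap of this pair moves by 0.2 kcal/mol, which lies within the 0.4 kcal/mol that covers eight cases of ten; the order of the two holds, with the methoxymethyl member the lower at M06-2X/def2-TZVP as at ωB97M-V/def2-TZVP.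

How often such an estimate holds was counted on some computed cases of the class; for further cases it may hold less often.

The members are compared by their endo transition states, and the exo ones are left out.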